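In `FC(F)(F)c1cccc([C:2]#[N+:3][O-:1])c1` the aryl ring, with its trifluoromethyl group meta to the point of attachment, sits on C2, and N3 and O1 stand next to that carbon in a row. In `[CH:9]#[CH:6]`, C6 and C9 bear only hydrogen. As drawn, the whole step is `FC(F)(F)c1cccc([C:2]#[N+:3][O-:1])c1.[CH:9]#[CH:6]>>FC(F)(F)c1cccc(-[c:2]2[n:3][o:1][cH:6][cH:9]2)c1`. As drawn, from left to right, this step is a 1,3-dipolar cycloaddition of a nitrile oxide to an alkyne. The drawing shows two new bonds: C2-C9 forms and O1-C6 forms, and the product carries a five-membered ring on the aryl group.

From the structures one would expect distortion to be the main cost of reaching the saddle point. The forecaster reasoned that the nitrile oxide should bend at nitrogen and that the alkyne should leave linearity before the new bonds pay back. It reasoned that conjugation with the aryl ring should stabilise the reactant and add a little to the barrier. The forecaster reasoned that the whole step should release energy, with two pi bonds traded for two sigma bonds. It reasoned that the new ring should gain stabilisation and that the conjugation between the two rings should remain.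

Unless something else is named, an energy here is an electronic energy at ωB97M-V/def2-TZVP on geometries from B3LYP-D3(BJ)/def2-SVP in the gas phase and a barrier is counted from the separated molecules. The calculation finds a 14.2 kcal/mol barrier at ωB97M-V/def2-TZVP//B3LYP-D3(BJ)/def2-SVP in the gas phase, in electronic energy, above the separated molecules. The blind forecast of 12.0 kcal/mol for the barrier in electronic energy above the separated molecules at ωB97M-V/def2-TZVP//B3LYP-D3(BJ)/def2-SVP in the gas phase proved 2.2 kcal/mol too low.

The zero-point term enters next, and the saddle point then stands at a 14.8 kcal/mol barrier at ωB97M-V/def2-TZVP//B3LYP-D3(BJ)/def2-SVP in the gas phase, in electronic energy with zero-point energy, above the separated molecules. The enthalpy comes out as a 14.1 kcal/mol barrier at ωB97M-V/def2-TZVP//B3LYP-D3(BJ)/def2-SVP in the gas phase, in enthalpy, above the separated molecules. At B3LYP-D3(BJ)/def2-SVP in the gas phase, enthalpy in place of electronic energy moves the barrier, counted from the separated molecules, by 0.1 kcal/mol: the two values count as about the same. The step to free energy brings a 24.7 kcal/mol barrier at ωB97M-V/def2-TZVP//B3LYP-D3(BJ)/def2-SVP in the gas phase, in free energy (harmonic, 1 atm), above the separated molecules. At B3LYP-D3(BJ)/def2-SVP in the gas phase, free energy (harmonic, 1 atm) in place of electronic energy raises the barrier, counted from the separated molecules, by 10.5 kcal/mol. The treatment of low modes comes next, with a 25.1 kcal/mol barrier at ωB97M-V/def2-TZVP//B3LYP-D3(BJ)/def2-SVP in the gas phase, in free energy (low modes after Grimme, 1 atm), above the separated molecules. The standard state of a free energy for dissolved species is unit molar concentration of each species, in place of a fixed pressure. On that footing the harmonic treatment stands at a 22.8 kcal/mol barrier at ωB97M-V/def2-TZVP//B3LYP-D3(BJ)/def2-SVP in the gas phase, in free energy (harmonic, 1 M), above the separated molecules. The low-mode treatment then brings a 23.2 kcal/mol barrier at ωB97M-V/def2-TZVP//B3LYP-D3(BJ)/def2-SVP in the gas phase, in free energy (low modes after Grimme, 1 M), above the separated molecules.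

Turning to the level of theory, the barrier in electronic energy above the separated molecules in the gas phase, always with the saddle point and the minima on both sides as optimised at B3LYP-D3(BJ)/def2-SVP, comes to 10.1 kcal/mol at B3LYP-D3(BJ)/def2-SVP, 12.1 kcal/mol at B3LYP-D3(BJ)/def2-TZVP, 17.0 kcal/mol at M06-2X/def2-TZVP, 13.7 kcal/mol at ωB97X-D/def2-SVP and 14.2 kcal/mol at ωB97M-V/def2-TZVP. Within the same functional, in electronic energy in the gas phase, the change from B3LYP-D3(BJ)/def2-SVP to B3LYP-D3(BJ)/def2-TZVP//B3LYP-D3(BJ)/def2-SVP raises the barrier, counted from the separated molecules, by 2.0 kcal/mol. With the basis set unchanged, in electronic energy in the gas phase, the change from B3LYP-D3(BJ)/def2-SVP to ωB97X-D/def2-SVP//B3LYP-D3(BJ)/def2-SVP raises the barrier, counted from the separated molecules, by 3.6 kcal/mol. For the remaining functional, in electronic energy in the gas phase, the change from B3LYP-D3(BJ)/def2-SVP to M06-2X/def2-TZVP//B3LYP-D3(BJ)/def2-SVP raises the barrier, counted from the separated molecules, by 6.9 kcal/mol.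

The path closes with a -82.0 kcal/mol reaction energy at ωB97M-V/def2-TZVP//B3LYP-D3(BJ)/def2-SVP in the gas phase, in electronic energy, between the minima at the two ends of the path. The geometry's own level gives a -77.3 kcal/mol reaction energy at B3LYP-D3(BJ)/def2-SVP in the gas phase, in electronic energy, between the minima at the two ends of the path. The step also shows a -86.4 kcal/mol reaction energy at ωB97M-V/def2-TZVP//B3LYP-D3(BJ)/def2-SVP in the gas phase, in electronic energy, between the separate, relaxed molecules of the two sides. As for the overall energy, the blind forecast of -72.0 kcal/mol for the reaction energy in electronic energy between the separate, relaxed molecules of the two sides at ωB97M-V/def2-TZVP//B3LYP-D3(BJ)/def2-SVP in the gas phase proved 14.4 kcal/mol too high.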